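`C[N+:2](=[CH2:9])[CH2-:6].C[C:3]#[CH:1]`

Which ring of atoms holds the changing bonds in this step, and what happens at each of its atoms?

The ring in which the bonds change takes in N2, C9, C1, C3 and C6, and the step reads `C[N+:2](=[CH2:9])[CH2-:6].C[C:3]#[CH:1]>>C[N:2]1[CH2:9][CH:1]=[C:3](C)[CH2:6]1`.

The step drawn here, read from left to right, is a 1,3-dipolar cycloaddition of an azomethine ylide to an alkyne.

On the left side, N2 of the ylide carries the formal positive charge and a methyl group. C9 is a methylene end joined to N2 by a double bond, and C6 is a methylene end with the formal negative charge. The partner is propyne: C1 is the terminal alkyne carbon with its one hydrogen, and C3 bears a methyl group. On the right side stands one neutral molecule, a five-membered ring with one nitrogen. Two new bonds are drawn: C9-C1 forms between a methylene end and the terminal alkyne carbon, and C6-C3 forms between the charged methylene end and the methyl-bearing alkyne carbon. No bond breaks as drawn. C9-N2 drops to a single bond, and C1-C3 drops to a double bond, the one double bond of the ring. Both formal charges are gone from N2 and C6 on the product side.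

Both reaction energies are taken between the separate, relaxed molecules of the two sides, the reactant side's energy being taken off the product side's; throughout this class two molecules become one; the level is B3LYP-D3(BJ)/def2-SVP in the gas phase, for geometries and harmonic frequencies too. A correction of +5.7 kcal/mol leads from this step's reaction energy of -84.8 kcal/mol in electronic energy to -79.1 kcal/mol with zero-point energy. Joining two molecules into one turns part of their free motion into vibrations; each vibration holds zero-point energy even at absolute zero, and the product side carries more of that energy. Whatever the class, over 22,029 computed steps in which two molecules become one, the largest with 28 non-hydrogen atoms, +4.5 kcal/mol is the median correction, and from +3.4 kcal/mol to +5.6 kcal/mol lie four in five; for a step whose class is not counted, that gives: electronic reaction energy plus 4.5 kcal/mol, margin 1.1 kcal/mol. That count is mostly of cycloadditions, though, and a whole class of any kind can lie outside its margin. Within the class, over 482 counted steps, the correction has its median at +4.8 kcal/mol; +4.2 kcal/mol to +5.8 kcal/mol holds four of five; the step told here stands inside that range. The class's rule gives a further step's reaction energy with zero-point energy as its electronic reaction energy plus 4.8 kcal/mol, give or take 1.0 kcal/mol, as far as that range reaches from the median; the margins told here describe the correction's spread, not the reaction energy's accuracy. On this step the coarser rule gives -80.3 kcal/mol against -79.1 kcal/mol computed: 1.2 kcal/mol apart, outside the coarser rule's margin of 1.1 kcal/mol. By the class's rule the estimate is -84.8 kcal/mol plus 4.8 kcal/mol, or -80.0 kcal/mol: a gap of 0.9 kcal/mol to the computed -79.1 kcal/mol, inside that rule's margin of 1.0 kcal/mol; the nearer estimate is the class's.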